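`O=[S@:9]1[CH2:8][CH:5]=[CH:2][C@@H:7](c2ccc(Br)cc2)[O:3]1`

Start with the ring in which the bonds change, here S9, O3, C7, C2, C5, C8 and back to S9: `O=[S@:9]1[CH2:8][CH:5]=[CH:2][C@@H:7](c2ccc(Br)cc2)[O:3]1>>O=[S:9]=[O:3].Brc1ccc(/[CH:7]=[CH:2]\[CH:5]=[CH2:8])cc1`. Left of the arrow stands one six-membered ring with sulfur and oxygen bonded to each other. Going round it, S9 carries an oxygen outside the ring and is bonded to O3 and to C8. C8 is a methylene carbon joined to C5. C5 and C2 share the one double bond of the ring. C7 carries a hydrogen and the para-bromophenyl group, and it is bonded to C2 and to O3. S9 and C7 are both drawn as stereocentres.

Right of the arrow stand two molecules, `O=S=O` and the diene `[CH2:8]=[CH:5]/[CH:2]=[CH:7]\c1ccc(Br)cc1`. So the ring opens at two places and gives up sulfur with both its oxygens as one small molecule, while the four carbons C8, C5, C2 and C7 stay joined as a chain. C8 becomes the methylene end of the diene, C7 is the end that carries the aryl group, and the double bond at C7 is drawn cis.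

Now bond by bond. C8-S9 breaks and C7-O3 breaks. C8-C5 rises to a double bond. C2-C7 rises to a double bond. C5-C2 drops to a single bond. O3-S9 rises to a double bond, which leaves the sulfur with two double bonds to oxygen. Every bond of the ring is in this count, six of six, and nothing in the aryl group takes part. The bromine stays where it is, para to C7 on the benzene ring. At the transition state the reacting atoms form a ring of six atoms, and its shape is exo.

How high is the barrier to this ring opening?

Energies are electronic, at B3LYP-D3(BJ)/def2-SVP; the barrier is counted from the minimum at the reactant end of the path; each number in a solvent rests on single points at the gas-phase geometries and is set against the gas phase; 0.5 kcal/mol or less counts as about the same. The calculation gives this step a barrier of 17.8 kcal/mol in the gas phase. In the conductor-like model acetonitrile raises the barrier by 0.3 kcal/mol and toluene raises it by 0.2 kcal/mol: both count as about the same as in the gas phase. In SMD acetonitrile raises the barrier by 0.4 kcal/mol and toluene raises it by 0.3 kcal/mol: both count as about the same as in the gas phase. For each solvent the two continuum models, the conductor-like one and SMD, give barriers within 0.5 kcal/mol of each other. The charges are IAO charges. The labelled atoms are the six ring atoms as drawn, S9, O3, C7, C2, C5 and C8: at them C8-S9 and C7-O3 break, C8-C5, C2-C7 and O3-S9 rise to double bonds, and C5-C2 drops to a single bond. Signs aside, the labelled atoms bear about as much charge at the transition state as at the reactant end of the path. In every 100 steps computed alike whose labelled atoms bear about as much charge, signs aside, at the transition state, acetonitrile in the conductor-like model lowers the barrier in 46, raises it in 18 and leaves it about the same in 36: this step belongs to the 36 with about the same barrier; in SMD acetonitrile leaves this step's barrier about the same.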